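A: Which bonds form and break in this step? `[Au+:1]<-1(<-[P:4](C2CCCCC2)(C2CCCCC2)C2CCCCC2)<-[C:2](C)#[C:5]1c1c(ccc(O)c1CCC[C@@H]1OC1(C)C)[OH:3]>>[Au:1]([c:5]1[c:2](C)[oH+:3]c2c1c(CCC[C@@H]1OC1(C)C)c(cc2)O)<-[P:4](C1CCCCC1)(C1CCCCC1)C1CCCCC1`

B: As the drawing has it, C2-O3 forms, and Au1-C2 breaks. The geometries and energies were computed with OrbMol v2, a neural network potential. An arrow shows a ligand atom that lends electrons to the metal, and neighbouring carbons with arrows are held side-on as one unit.

A: What sits on the metal?

B: At the start Au1 carries tricyclohexylphosphine, and Au1 also holds the alkyne of C2 and C5 side-on. C2 carries a methyl group and C5 an aryl ring; that ring bears O3 as a phenol hydroxyl, another hydroxyl and a side chain ending in an epoxide. The step is the closure of a five-membered ring by a neighbouring heteroatom on a gold-bound alkyne. The system carries a single positive charge, and the counterion was left out. The end form is a benzofuran with a proton on O3 and gold on C5.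

A: Tell me the blind forecast first.

B: The forecaster saw the drawing, the kind of step, the method and a note on the starting form, and no number. The forecaster judged that the donating phosphine made the gold fragment a good but not extreme acceptor and tempered the electrophilicity of C2. It reasoned that the unit still carried the whole positive charge, with nothing in the gas phase to ease the charge developing on O3 or to remove its proton. It judged O3 a weak nucleophile, its electrons being shared with the ring, and expected a strained approach to C2 while the alkyne stayed nearly linear. It reasoned that the methyl on C2 supported positive charge there, while the crowded side chain added some strain, and it settled on a moderate barrier. At the saddle point it expected the gold to have slipped strongly towards C5, with a late, loose bond to oxygen. It expected the new gold-vinyl bond and the aromatic ring to outweigh the poorly stabilised oxonium proton, and it called the step mildly downhill.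

A: And the calculation?

B: OrbMol v2 was fitted to ωB97M-V/def2-TZVPD; a small network trained at that level on similar steps corrected its electronic energies. Zero-point energy is left out of the electronic energies. Energies are gas-phase electronic energy, measured from the first minimum. The computation shows a barrier of 19.6 kcal/mol. The barrier rests on a single starting conformer. The guess of 13.0 kcal/mol for the barrier ended up 6.6 kcal/mol too low.

A: Where does the step end?

B: The step ends 17.5 kcal/mol above its start. On end minus start the forecaster gave -7.0 kcal/mol, which is 24.5 kcal/mol too low.

A: What happens to the atoms along the way?

B: C2-O3 passes from 1.86 Å in the transition structure to 1.55 Å in the second minimum. The forecast of 1.90 Å for C2-O3 in the transition structure turned out 0.04 Å too long. At the transition state Au1-C2 reads 2.85 Å; it is 2.31 Å in the first minimum and 2.98 Å in the second minimum. The guess of 2.80 Å for Au1-C2 at the saddle lay 0.05 Å too short. Au1-C5 goes from 2.29 Å through 2.10 Å in the transition structure to 2.08 Å. In the first minimum C5-C2 is 1.22 Å, at the transition state 1.29 Å, in the second minimum 1.32 Å. At the transition state the angle Au1-C5-C2 comes to 112°; it is 75° in the first minimum and 121° in the second minimum. Au1-P4 passes from 2.30 Å in the first minimum to 2.31 Å in the transition structure and to 2.32 Å in the second minimum. The angle P4-Au1-C5 is 176° at the transition state and 177° in the second minimum.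

A: How much holds the end form in its minimum?

B: The profile leaves 2.1 kcal/mol for the reverse step. With zero-point energy the reverse barrier lies under one kcal/mol. One barrier of the step, forward or back, lies near the method's error.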